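Let us begin with what the forecaster could see, and what it could not. It had the drawing of the two molecules and of the product, and you have that same drawing here: `Fc1ccc([N:1]=[N+:6]=[N-:5])cc1.c1cc(C[C:2]#[CH:3])co1>>Fc1ccc(-[n:1]2[n:6][n:5][cH:3][c:2]2Cc2ccoc2)cc1`. It could not see a single number from the calculation. As drawn, from left to right, this step is a 1,3-dipolar cycloaddition of an azide to an alkyne. Partner A is `[N-:5]=[N+:6]=[N:1]c1ccc(F)cc1`, which bears N1, N5 and N6, and partner B is `[CH:3]#[C:2]Cc1ccoc1`, which bears C2 and C3.

Read the drawing with me. N1 carries the aromatic ring with the fluorine para to it, N5 is the terminal nitrogen of the azide, and N6 stands between them. C3 is the terminal alkyne carbon with its hydrogen, and C2 carries the methylene link to the furan ring. The new bonds are N1-C2 and N5-C3. The product holds a five-membered ring of three nitrogens and two carbons.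

What can you reason out from that alone? The forecaster judged both partners to be electronically plain. It reasoned that the fluorine would hardly disturb the azide and that the methylene spacer would leave an ordinary terminal alkyne. It saw no Lewis acid and no strong push-pull pairing in the drawing. The forecaster concluded that nothing in this pair should bring the barrier down. The forecaster expected N5-C3 to be the shorter forming bond, with the accessible azide terminus meeting the open end of the alkyne. It reasoned that contact between the aryl ring and the furylmethyl arm would keep N1-C2 longer. Both new bonds should still be long at the transition state. The forecaster concluded that the transition state would be central.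

Now leave the drawing and turn to the calculation. It locates a saddle point with a single imaginary frequency of 440i cm-1, and the path has a single stage. What moves in that mode? Of the stretching of the two forming bonds in the imaginary mode, N5-C3 makes up 62%.

How high does this saddle point stand? The level is ωB97M-V/def2-TZVP//B3LYP-D3(BJ)/def2-SVP in the gas phase, the energies are given in electronic energy and a barrier is counted from the complex of the two partners, unless something else is named. The calculation arrives at a 25.7 kcal/mol barrier at ωB97M-V/def2-TZVP//B3LYP-D3(BJ)/def2-SVP in the gas phase, in electronic energy, above the complex of the two partners. The blind forecast of 26.0 kcal/mol for the barrier in electronic energy above the complex of the two partners at ωB97M-V/def2-TZVP//B3LYP-D3(BJ)/def2-SVP in the gas phase lies 0.3 kcal/mol over the calculated value and counts as a hit. For the step as a whole you get a -64.6 kcal/mol reaction energy at ωB97M-V/def2-TZVP//B3LYP-D3(BJ)/def2-SVP in the gas phase, in electronic energy, between the minima at the two ends of the path. And the frontier orbitals, which pair stands closer? The gap from the HOMO of partner A to the LUMO of partner B at B3LYP-D3(BJ)/def2-SVP, 6.6 eV, is larger than the gap from the HOMO of partner B to the LUMO of partner A at B3LYP-D3(BJ)/def2-SVP, 5.2 eV.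

Next, the geometry. Take N1-C2: the calculation pairs an N1-C2 distance of 1.37 Å at the product end of the path with an N1-C2 distance of 2.24 Å at the transition state. The forecast of 2.25 Å for N1-C2 is 0.01 Å longer than the calculated value and counts as a hit. Then N5-C3, where the optimised structures carry an N5-C3 distance of 1.36 Å at the product end of the path and an N5-C3 distance of 2.11 Å at the transition state. The forecast of 2.15 Å for N5-C3 is 0.04 Å longer than the calculated value and counts as a hit.

So how far along is the saddle point? By bond order is meant the Wiberg bond order in the IAO basis, by charge the IAO charge, at B3LYP-D3(BJ)/def2-SVP. There you read N1-C2 with a bond order of 0.25 at the transition state and N5-C3 with a bond order of 0.34. N1-C2 has made 20% of its change in bond order, and N5-C3 has made 25% of its change in bond order. At the transition state, N5-C3 and N1-C2 are about equally far along, with a synchronicity of 0.89 at the transition state. On average the two forming bonds stand at 23% of their change in bond order at the transition state. The blind forecast that the transition state would be central does not hold: this is an early transition state.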